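In `CCC[N+:6](=[CH2:9])[CH-:1][CH:10]=[C:5](C)[CH3:2]>>CCC[N:6]([CH3:9])/[CH:1]=[CH:10]\[C:5](C)=[CH2:2]`, the left side is an ylide: N6 bears a formal positive charge, a propyl group and a double bond to the methylene carbon C9, and its third neighbour is C1, which carries one hydrogen and the formal negative charge. C1 is joined to C10, and C10 is double-bonded to C5, which bears two methyl groups; one of these is C2, the carbon that holds H2. As drawn, from left to right, this step is a [1,6] shift of hydrogen from a methyl group, cis to the dipole on the far carbon of the vinyl group, to the methylene end of a vinyl azomethine ylide, giving an N-methyl-1-aminodiene. H2 passes from C2 to C9: the H2-C2 bond breaks and the H2-C9 bond forms. These two carbons are linked through C5, C10, C1 and N6. Along that chain, N6-C9 drops to a single bond, C5-C10 drops to a single bond, C10-C1 rises to a double bond and C2-C5 rises to a double bond. The product `[CH2:2]=[C:5](C)/[CH:10]=[CH:1]\[N:6]([CH3:9])CCC` carries no formal charges; C9 is now a methyl group on N6, C2 is a methylene end on C5, and N6 and C5 stand cis across C10-C1. On geometries from B3LYP-D3(BJ)/def2-SVP throughout: electronic energies in the gas phase, with barriers from the reactant at its lowest located minimum. 7.3 kcal/mol at B3LYP/def2-SVP, 5.3 kcal/mol at B3LYP-D3(BJ)/def2-SVP: this step's barrier moves by -2.0 kcal/mol between the two. In its class the 127 steps computed alike have a median move of -1.5 kcal/mol; the middle eight tenths reach from -2.2 kcal/mol to -0.2 kcal/mol: this step lies inside that span. For a next step of this class computed alike, add the class's median to its barrier at B3LYP/def2-SVP and allow 1.3 kcal/mol either way for the barrier at B3LYP-D3(BJ)/def2-SVP: the sum lay that near in eight of ten or more of the steps counted. The bare distance between this step's two barriers is 2.0 kcal/mol; the sum with the median, 5.8 kcal/mol, is 0.5 kcal/mol off, within the allowance. This step is one of the 127 steps counted.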